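How far along its path does the saddle point of this step lie, and does the step go with the others of its class?

Begin with the groups on the reacting atoms, which can all be read off the drawing: `C/[N+:1]([CH2-:2])=[CH:7]/[C:6](C)=[O:10].C[C:4]#[C:5]Br>>C[N:1]1[CH2:2][C:5](Br)=[C:4](C)[C@H:7]1[C:6](C)=[O:10]`. As drawn, from left to right, this step is a 1,3-dipolar cycloaddition of an azomethine ylide to an alkyne.

Take the ylide atom by atom, as `C/[N+:1]([CH2-:2])=[CH:7]/[C:6](C)=[O:10]`. Its nitrogen N1 carries the formal positive charge and three substituents: a methyl group, the methylene carbon C2, and C7, to which it is double-bonded. C2 is a methylene end with two hydrogens, and it carries the formal negative charge. C7 carries one hydrogen and, next to it, the carbonyl carbon C6. C6 holds a methyl group and the oxygen O10, so an acetyl group hangs on C7.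

Now the alkyne, `C[C:4]#[C:5]Br`. Its two reacting atoms are C4 and C5, joined by the triple bond. C4 carries a methyl group, and C5 carries a bromine atom. Neither end of this triple bond has a hydrogen on it.

So each of the four reacting carbons brings its own set of groups: C2 its two hydrogens, C7 a hydrogen and the acetyl group, C4 the methyl group, C5 the bromine.

Which bonds change? Two new bonds form between the two molecules. C7-C4 forms, and it joins the carbon with the acetyl group to the alkyne carbon with the methyl group. C2-C5 forms, and it joins the methylene end to the alkyne carbon with the bromine. C4-C5 is a triple bond as drawn in the alkyne and a double bond as drawn in the product, and N1-C7 is a double bond as drawn in the ylide and a single bond as drawn in the product. No bond breaks as drawn.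

The product is `C[N:1]1[CH2:2][C:5](Br)=[C:4](C)[C@H:7]1[C:6](C)=[O:10]`. It holds a five-membered ring made of N1, C2, C5, C4 and C7. N1 is a neutral ring nitrogen with its methyl group still on it, and C2 is a ring methylene. C5 bears the bromine and C4 bears the methyl group, at the two ends of the ring's double bond. C7 bears its hydrogen and the acetyl group, and it is drawn with a defined configuration. The formal charges of the ylide are gone from the drawing.

How far a bond has come means the share that it has made of its change in Wiberg bond order between the path's two ends; energies are electronic, at B3LYP-D3(BJ)/def2-SVP, in the gas phase, counted from the complex of the two partners. 11.7 kcal/mol is the barrier, -59.7 kcal/mol the reaction energy. At the saddle point C7-C4 measures 2.67 Å (bond order 0.15) and C2-C5 measures 2.31 Å (bond order 0.26). On the mean the two forming bonds have come 21% of their way at the saddle point; the 123 steps of its class computed alike show a median of 21%, eight of ten between 15% and 23%: this step lies inside that span. Up to a reaction energy of -67.2 kcal/mol, their median, these steps make up the more downhill half, with saddle points at a median of 19%; the other half at 22%: in this class the bonds have come less far at the saddle points of the more downhill steps; this step is of the less downhill half. Over 87 classes computed alike the classes' saddle points lie at a median of 27% in the most downhill third of the classes, by their median reaction energies (-107.9 kcal/mol to -31.5 kcal/mol), of 39% in the middle third and of 51% in the third at the uphill end (-9.5 kcal/mol to +39.7 kcal/mol); this step's class, at -67.2 kcal/mol, stands in the first third; for related steps textbooks know this direction, the more downhill the earlier the saddle point, as the Hammond postulate. On a next step of this step's class allow for 6 points to either side of the class's median: eight of ten or more of its steps lie within that; less far the more downhill that next step is.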